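The bonds to be made and broken can be read from `O=[C:8]=[CH2:3].CCC=[C:6]=[O:5]>>CC/C=[C:6]1/[CH2:3][C:8](=O)[O:5]1`. Two bonds have to be made: C3-C6 forms, and C8-O5 forms. No bond breaks as drawn. C3-C8 drops to a single bond, and C6-O5 drops to a single bond.

What are the two partners? `[CH2:3]=[C:8]=O` is the parent ketene: C3 is its methylene end, joined by a double bond to C8, and C8 carries a terminal oxygen by a further double bond. `CCC=[C:6]=[O:5]` is the ethyl-substituted ketene: C6 is doubly bonded to O5 and doubly bonded to the carbon that bears the ethyl group. Each partner contains a chain of three heavy atoms in which two double bonds meet at the middle carbon.

Which atoms of each partner take part? The parent ketene offers C3 and C8, and its terminal oxygen stays on C8 as a carbonyl oxygen. The ethyl partner offers C6 and O5, and the double bond from C6 to the ethyl-bearing carbon is still drawn as a double bond in the product. The connection runs crosswise: C3 is joined to C6, and C8 is joined to O5.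

What does the product look like? In `CC/C=[C:6]1/[CH2:3][C:8](=O)[O:5]1`, the atoms C3, C6, O5 and C8 make up a ring of four atoms. C3 is a methylene group between C6 and C8, and O5 bridges C6 and C8. C8 with its carbonyl oxygen and O5 make up an ester group within the ring. The ethyl-bearing carbon stands outside the ring, double-bonded to C6.

How high is the barrier to this ring closure?

No structure was relaxed in a solvent: each number there rests on single points at the gas-phase geometries and is set against the gas phase; energies are electronic, at B3LYP-D3(BJ)/def2-SVP, the barrier counted from the complex of the two partners; 0.5 kcal/mol or less counts as about the same. The calculation finds a barrier of 23.2 kcal/mol in the gas phase.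

The conductor-like model lowers the barrier by 7.1 kcal/mol in acetonitrile and lowers it by 3.7 kcal/mol in toluene. SMD lowers the barrier by 7.5 kcal/mol in acetonitrile and lowers it by 3.6 kcal/mol in toluene. The conductor-like model and SMD lie within 0.5 kcal/mol of each other in the barrier, for each solvent.

The charges are IAO charges. The labelled atoms are C3 and C8 of the parent ketene and C6 and O5 of the ethyl partner, where C3-C6 and C8-O5 form, while C3-C8 and C6-O5 drop to single bonds. Signs aside, the labelled atoms bear about as much charge at the transition state as at the reactant end of the path. Take 100 steps computed alike whose labelled atoms bear about as much charge, signs aside, at the transition state: acetonitrile in the conductor-like model lowers the barrier in 51 of them, leaves it about the same in 33 and raises it in 16; this step is among the 51 with the lower barrier; in SMD acetonitrile lowers this step's barrier.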